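For the step `C=C[C:2]([CH:9]=[CH2:6])=[O:4].C1C[CH:3]=[CH:7]O1>>C=C[C:2]1=[CH:9][CH2:6][C@H:3]2CCO[C@H:7]2[O:4]1`, which bonds change, and what correction does its barrier take?

The ring of atoms in which the bonds change has six members at the saddle point, C6, C9, C2, O4, C7 and C3, and its shape is exo. As drawn, from left to right, this step is a hetero-Diels-Alder reaction of a heterodiene with an alkene.

The heterodiene belongs to the ketone `C=C[C:2](=[O:4])[CH:9]=[CH2:6]`: O4 is double-bonded to C2, C2 is singly bonded to C9, and C9 is double-bonded to the terminal methylene carbon C6. Beyond this chain, C2 carries a second vinyl group and C9 carries one hydrogen. The alkene is the cyclic enol ether `[CH:3]1=[CH:7]OCC1`, a five-membered ring in which C3 and C7 share the double bond. C7 carries the ring oxygen and one hydrogen; C3 carries a ring methylene group and one hydrogen.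

Two bonds form between the molecules: C6-C3 joins the methylene end of the heterodiene to C3, and O4-C7 joins the carbonyl oxygen to C7. C2-O4, C3-C7 and C6-C9 each drop to a single bond, and C9-C2 rises to a double bond. The product holds a new six-membered ring, fused to the five-membered ring at C3-C7; C7 now bears two oxygen atoms, and C3 now bears C6.

Measured from the separated molecules, the two barriers share one level, B3LYP-D3(BJ)/def2-SVP, which also gave geometries and harmonic frequencies; each gas counts as ideal, 1 atm, 298.15 K; in this class two molecules meet at the saddle point. To reach a free energy of activation the electronic barrier is corrected for zero-point energy, for thermal enthalpy and, through minus the temperature times its change, for entropy. +14.7 kcal/mol: that is the correction of this step, whose barrier is 10.3 kcal/mol in electronic energy and 25.0 kcal/mol in free energy. The entropy term alone comes to +13.8 kcal/mol: at the saddle point two molecules move as one unit, and free motion has turned into vibration. +14.6 kcal/mol is the median correction over 153 of the class's steps, and +13.8 kcal/mol to +15.5 kcal/mol holds four in five of them; the step told here lies inside that range. The rule to carry over: electronic barrier plus 14.6 kcal/mol gives the barrier in free energy, within 0.9 kcal/mol for at least four in five counted steps. Tried on this step: 10.3 kcal/mol and 14.6 kcal/mol add up to 24.9 kcal/mol; the calculation gives 25.0 kcal/mol: 0.1 kcal/mol off, inside the margin. B3LYP-D3(BJ)/def2-SVP puts this step's electronic barrier too low: on the same geometries ωB97M-V/def2-TZVP gives 17.6 kcal/mol.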